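In `O=[C:8]1[CH2:1][C:3](Br)=[CH:2][C@@H:6](c2ccccc2)[O:5]1`, a bromine atom sits on C3, a phenyl group and one hydrogen sit on C6, and C8 bears a carbonyl oxygen beside O5. Next to these atoms stand C1, a methylene carbon between C8 and C3, and C2, which carries one hydrogen and is doubly bonded to C3. The molecule is a six-membered ring ester, closed through C8, C1, C3, C2, C6 and O5. The whole step as drawn is `O=[C:8]1[CH2:1][C:3](Br)=[CH:2][C@@H:6](c2ccccc2)[O:5]1>>O=[C:8]=[O:5].Br[C:3](=[CH2:1])/[CH:2]=[CH:6]/c1ccccc1`. The step drawn here, read from left to right, is a retro-hetero-Diels-Alder loss of carbon dioxide from a 3,6-dihydro-2-pyranone to a diene.

Two bonds break in this step, C1-C8 and C6-O5. Both belong to the ring, the one on the carbonyl carbon of the ester and the other on its ring oxygen. With both gone, C8 leaves with O5 and the carbonyl oxygen as carbon dioxide, and O5-C8 rises to a double bond. The four carbons C1, C3, C2 and C6 stay connected as an open chain, and their bonds are rearranged along it: C1-C3 rises to a double bond, C2-C6 rises to a double bond, and C3-C2 drops to a single bond. No bond forms between atoms that are unconnected in the reactant, and no hydrogen moves: C1 keeps two, C2 keeps one and C6 keeps one.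

The substituents stay where they are drawn. The bromine remains on C3, which is now an inner carbon of the diene beside the methylene end at C1. The phenyl group remains on C6, which is a stereocentre in the reactant and a doubly bonded carbon at the other end of the diene in the product. The C2-C6 double bond is drawn trans, with C3 and the phenyl group across it from each other.

Two questions remain for the path that joins these structures. How far have C1-C8 and C6-O5 come at the saddle point, and where does this step stand among the others of its class?

Energies are electronic, at B3LYP-D3(BJ)/def2-SVP in the gas phase, counted from the minimum at the reactant end of the path; how far a bond has come means the share made of its change in Wiberg bond order between the path's two ends. The step has a barrier of 30.2 kcal/mol and a reaction energy of -5.4 kcal/mol. At the saddle point C1-C8 measures 1.71 Å (bond order 0.68) and C6-O5 measures 2.24 Å (bond order 0.24). The 409 steps of its class, computed alike, have a median of 53% for how far the two breaking bonds have come at the saddle point, and eight of ten lie between 50% and 56%; here it is 51% on the mean: this step lies at the lower edge of that span, within a point of its end. These steps split at their median reaction energy, -0.4 kcal/mol: the half with the lower reaction energies has its saddle points at a median of 53%, the other half at 54%: within a point of each other: in this class the two halves do not part; this step is of the half with the lower reaction energies. Three classes computed alike, in the order of their median reaction energies, each with that median and with the median of how far the bonds have come at its saddle points: 3,848 steps of the kind a Diels-Alder reaction: -34.9 kcal/mol, 35%; 195 steps of the kind a rearrangement of an isocyanide to a nitrile: -19.3 kcal/mol, 61%; this step's own class, 409 steps: -0.4 kcal/mol, 53%. In 0 of every 100 steps of this step's class the bond that stands in C1-C8's place is further along at the saddle point than the one in C6-O5's, in 100 the other way round; in 0 the two are level or no call can be made; in this step C6-O5 is the further along. On a next step of this step's class allow for 3 points to either side of the class's median: eight of ten or more of its steps lie within that. This step's barrier is better taken from ωB97M-V/def2-TZVP, which on the same geometries gives 37.6 kcal/mol.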